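A: Which bonds form and which break in this step? `Cc1cc(C)nc(-n2nc(C)c([C:6](C)=[O:4])c2C)n1.[IrH+:5]<-1<-2<-3<-4<-5(<-[cH]6[cH]2[cH]3[cH]4[cH-]56)[N:7](S(=O)(=O)c2ccc(cc2)C)CC[NH2:3]1>>Cc1cc(C)nc(-n2nc(C)c([C@H:6](C)[OH:4])c2C)n1.[Ir+:5]<-1<-2<-3<-45([NH:3]CC[N:7]5S(c5ccc(cc5)C)(=O)=O)<-[cH]5[cH]4[cH]3[cH-]2[cH]51`

B: By the drawing, C6-H5 and O4-H3 form while Ir5-H5 and N3-H3 break. The left-hand molecule is a ketone: C6 is the carbonyl carbon of an acetyl group, bonded to O4 and to a methyl group. That acetyl group sits on a pyrazole ring, which carries a pyrimidine ring on its nitrogen.

A: Which method is used here?

B: The origin of both energies and geometries is OrbMol v2, which is a neural network potential.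

A: What sits on the metal?

B: At the start Ir5 holds cyclopentadienyl and a tosylated ethylenediamine. H5 is bonded to Ir5, and H3 to N3, the amine nitrogen. N7 carries the sulfonyl group, and both nitrogens are bonded to Ir5. The charges drawn on the metal and on its ring cancel, and the complex is neutral.

A: What kind of step is this?

B: The step is a transfer of two hydrogens, one from iridium and one from nitrogen, to a carbonyl group.

A: How do the partners lie?

B: At the start and at the end the two drawn molecules lie together as a single complex. This is a single step of the cycle, from a complex treated as formed. The aromatic ring on C6 points away from the ring ligand of Ir5, and the opposite arrangement was not computed.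

A: What did the forecast have in hand, and how did it reason?

B: The forecaster saw the structures, the type of step, the method and a remark on the start, and no number. The forecaster pictured H5 attacking C6 while H3 moved to O4, in one concerted but uneven step led by the hydride, with the oxygen, already held by a hydrogen bond from nitrogen, taking up its proton as charge built on it. It reasoned that the bare ring ligand, lacking methyl groups to push electrons to iridium, left the hydride only moderately eager. The sulfonyl group on N7, it thought, made the amine proton more acidic and later stabilised the electron-poor amido product, with N3 donating into the emptied site. It took the carbonyl for a modest target, fed by the pyrazole ring and tempered by the electron-poor pyrimidine, while the flanking methyl groups turned the acetyl group out of the ring plane yet crowded the approach. It therefore settled on a moderate barrier, counted from the hydrogen-bonded start. It judged the overall change slightly uphill, as the metal lost its hydride and gained only amido stabilisation while the alcohol stayed hydrogen-bonded to the amido nitrogen. From that it judged the saddle to lie near the midpoint or a little late, with H5 clearly stretched from iridium.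

A: What did the calculation find for the energies?

B: OrbMol v2 aims to copy ωB97M-V/def2-TZVPD; a small network taught at that level on like steps corrected its electronic energies. Zero-point energy is left out of the electronic energies, while a hydrogen moves in this step. Energies are gas-phase electronic energy, measured from the first minimum. The step climbs over a 28.5 kcal/mol barrier. A single arrangement and conformer of the partners was followed, and a lower one may exist. On the barrier the forecaster gave 13.0 kcal/mol, which is 15.5 kcal/mol too low. Counted from the start, the final form is 15.4 kcal/mol higher. The guess of 3.0 kcal/mol for end minus start turned out 12.4 kcal/mol too low.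

A: How does the hydride travel?

B: In the reactant form Ir5-H5 is 1.59 Å, at the saddle point 1.89 Å. The guess for Ir5-H5 at the saddle, 1.74 Å, came out 0.15 Å too short. C6-H5 passes from 1.24 Å at the saddle point to 1.10 Å in the product form. The guess for C6-H5 in the transition structure, 1.50 Å, proved 0.26 Å too long. The hydride still bridges metal and carbon at the transition state, nearer to carbon, while the proton is on the move. The angle Ir5-H5-C6 is 151° in the transition state.

A: And the proton?

B: N3-H3 is 1.02 Å in the reactant form and 1.21 Å at the saddle. At the saddle point the angle N3-H3-O4 comes to 167°. The saddle-point length of O4-H3 is left out, as the method fixes it less well. O4-H3 is 0.97 Å in the product form.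

A: What happens to the carbonyl and to the bonds from iridium to its nitrogens?

B: In the reactant form O4-C6 is 1.23 Å, at the saddle point 1.33 Å, in the product form 1.42 Å. Ir5-N3 measures 2.08 Å at the transition state, against 2.13 Å in the reactant form and 1.94 Å in the product form. Ir5-N7 is 2.09 Å in the reactant form, 2.05 Å at the transition state and 2.01 Å in the product form.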